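Here is the reaction as drawn: `Cl/[CH:4]=[CH:9]\[CH2:2][N:1]=[N+:6]=[N-:7]>>Cl[C@@H:4]([N:7]=[N+:6]=[N-:1])[CH:9]=[CH2:2]`. On the left you see a chlorine on C4, one end of the C9-C4 double bond, and an azide group joined through N1 to the methylene carbon C2. The terminal nitrogen of that group is N7.

What has to happen? N7 forms a new bond to C4, the carbon that carries the chlorine, and N1-C2 breaks. Between them, C2-C9 rises to a double bond and C9-C4 drops to a single bond.

The step drawn here, read from left to right, is a [3,3]-sigmatropic shift of an allylic azide (Winstein rearrangement).

That leaves you with three questions. Does an intermediate stand between the two ends? Which bond moves first? How high is the pass?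

A word on terms: by bond order is meant the Wiberg bond order in the IAO basis, by charge the IAO charge, at B3LYP-D3(BJ)/def2-SVP.

Go to the transition state, a saddle point with a single imaginary frequency of 354i cm-1. How long are the two bonds there? The optimised structure has lengths of 2.12 Å for N7-C4 and 2.14 Å for N1-C2 at the transition state. For scale, the path starts with N1-C2 at 1.48 Å at the reactant end of the path and closes with N7-C4 at 1.45 Å at the product end of the path.

How far has each bond come? N7-C4 stands at 35% of its change in bond order at the transition state, and N1-C2 stands at 64% of its change in bond order. Along the path N1-C2 changes before N7-C4. The two forming and breaking bonds have made 49% of their change in bond order on average at the transition state, and the transition state is central. As for an intermediate, the path runs in one stage.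

What about the charge on the two atoms joining up? The azide end has -0.18 e on N7 at the reactant end of the path and -0.30 e on N7 at the transition state. Its partner has -0.15 e on C4 at the reactant end of the path and -0.06 e on C4 at the transition state.

Now the pass itself. Energies are given in electronic energy at PBE0-D3(BJ)/def2-SVP//B3LYP-D3(BJ)/def2-SVP in the gas phase, unless something else is named, and a barrier is counted from the reactant at its lowest located minimum. The climb comes out as a 31.7 kcal/mol barrier in electronic energy above the reactant at its lowest located minimum at PBE0-D3(BJ)/def2-SVP//B3LYP-D3(BJ)/def2-SVP in the gas phase.

And where does the step end? It closes with a reaction energy of 0.9 kcal/mol in electronic energy between the separate, relaxed molecules of the two sides at PBE0-D3(BJ)/def2-SVP//B3LYP-D3(BJ)/def2-SVP in the gas phase.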